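Which bonds are made and broken in `CC(=O)[C:7]#[N+:3][S-:2].CC[C:5](C1CC1)=[O:1]>>CC[C@@:5]1(C2CC2)[S:2][N:3]=[C:7](C(C)=O)[O:1]1`, and what does its barrier come to?

The step drawn here, read from left to right, is a 1,3-dipolar cycloaddition of a nitrile sulfide to a carbonyl group.

Two bonds have to be made: C7-O1 and S2-C5. No bond is broken outright; two bonds lose order instead. C7-N3, drawn as a triple bond in the reactant, drops to a double bond, and O1-C5, the carbonyl double bond of the ketone, drops to a single bond.

Take the molecules one at a time. The first reactant, `CC(=O)[C:7]#[N+:3][S-:2]`, is the nitrile sulfide. Its reacting part is a chain of three atoms: C7, N3 and S2. C7 is triple-bonded to N3, N3 carries a formal positive charge, and S2, the end of the chain, carries a formal negative charge. C7 also bears an acetyl group, whose own carbonyl group is drawn unchanged on both sides of the reaction.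

The second reactant, `CC[C:5](=[O:1])C1CC1`, is a ketone. Its carbonyl group is C5 double-bonded to O1. C5 bears two further groups, an ethyl group and a cyclopropyl group, and the three-membered ring of the cyclopropyl group stays intact in the product.

Now read the pairing off the labels: the sulfur end of the chain, S2, goes to the carbonyl carbon C5, and the carbon end, C7, goes to the carbonyl oxygen O1.

The product, `CC[C@:5]1(C2CC2)[O:1][C:7](C(C)=O)=[N:3][S:2]1`, has a new five-membered ring of one oxygen, one sulfur, one nitrogen and two carbons, and it carries no formal charges. C5 now bears O1, S2, the ethyl group and the cyclopropyl group, and it is drawn with one configuration. C7 now bears O1, the acetyl group and a double bond to N3.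

Both barriers count from the separated molecules, at B3LYP-D3(BJ)/def2-SVP, with geometries and harmonic frequencies of that level, as ideal gases at 298.15 K and 1 atm each; in this class two molecules meet at the saddle point. The Gibbs free energy of activation is the electronic barrier plus the changes in zero-point energy and thermal enthalpy, plus the entropy term, which is minus the temperature times the change in entropy. The barrier goes from 4.3 kcal/mol in electronic energy to 18.7 kcal/mol in free energy: by +14.4 kcal/mol. The entropy term alone comes to +13.9 kcal/mol: at the saddle point two molecules move as one unit, and free motion has turned into vibration. Over 42 counted reactions of the class: a median of +13.8 kcal/mol, +12.3 kcal/mol to +15.1 kcal/mol for four in five; here it lies inside that range. A margin of 1.5 kcal/mol around the electronic barrier plus 13.8 kcal/mol took in at least four in five of these reactions: keep it for a further reaction. Here: 4.3 kcal/mol plus 13.8 kcal/mol makes 18.1 kcal/mol, against 18.7 kcal/mol computed: 0.6 kcal/mol apart, inside the margin.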